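The bonds to be made and broken can be read from `C[C:2](=O)[CH:3](C)[C:6](=O)[C:9](N)=O>>C[CH:3]=[C:6]=O.C[C:2](=O)[C:9](N)=O`: C9-C2 forms, while C3-C2 and C6-C9 break. The steps of its class are taken from two public data sets and computed anew: those in which the same pattern of bonds between the same elements forms, breaks and changes in order.

The reactant `C[C:2](=O)[CH:3](C)[C:6](=O)[C:9](N)=O` is an open chain with three carbonyl carbons. C2 is a ketone carbon that bears a methyl group and is joined to C3. C3 is a saturated carbon with one hydrogen and one methyl group, and it stands between the two ketone carbons, C2 and C6. C6 is joined on its other side to C9. C9 is the carbon of a primary amide and bears an amino group and its own oxygen. The chain therefore holds a ketone directly beside an amide, and a second ketone one carbon away.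

The three carbon-oxygen double bonds stay in place, the amino group stays on C9, and the hydrogen and the methyl group stay on C3. All the change lies in the carbon skeleton, at C2, C3, C6 and C9. At the saddle point these four reacting atoms form a ring of four atoms. C3-C6 rises to a double bond.

Two molecules come out of the step. One is methylketene, `C[CH:3]=[C:6]=O`, in which C3 and C6 are now doubly bonded and C6 bears nothing but C3 and its oxygen. The other is pyruvamide, `C[C:2](=O)[C:9](N)=O`, in which the new C9-C2 bond links the methyl ketone carbon straight to the amide carbon.

Counted from the minimum at the reactant end of the path: electronic energies, gas phase, geometries from B3LYP-D3(BJ)/def2-SVP throughout. -1.1 kcal/mol: by so much this step's barrier moves from B3LYP/def2-SVP, 76.0 kcal/mol, to B3LYP-D3(BJ)/def2-SVP, 74.9 kcal/mol. Eight of ten of the 413 steps of its class computed alike show a move between -1.3 kcal/mol and +0.1 kcal/mol, with a median of -0.5 kcal/mol: this step lies inside that span. Between B3LYP/def2-SVP and B3LYP-D3(BJ)/def2-SVP the class's median move is small, -0.5 kcal/mol: on a next step of this class computed alike it is the allowance that counts: 0.8 kcal/mol around the barrier at B3LYP/def2-SVP with the median added, as in eight of ten or more of these steps. On this step itself 76.0 kcal/mol with the median added gives 75.5 kcal/mol, 0.6 kcal/mol from the 74.9 kcal/mol at B3LYP-D3(BJ)/def2-SVP: within that allowance; taken as it is, the barrier at B3LYP/def2-SVP misses that at B3LYP-D3(BJ)/def2-SVP by 1.1 kcal/mol; this step is one of the 413 steps counted.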